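The forecaster saw the drawn structures, the bonds that change, and the level and medium in which an answer was wanted; it saw no geometry, no energy and no bond order. The reaction as drawn is `C[C@@H]1[N:1]([CH3:6])[CH2:7]1>>C[C@@H]1[N+:1]([CH2-:6])=[CH:7]1.[H][H]`. The reactant `C[C@H]1[CH2:7][N:1]1[CH3:6]` is a three-membered ring of one nitrogen and two carbons. N1 carries a methyl group whose carbon is C6, and the ring carbon next to C7 carries a methyl group of its own. C7 is the ring carbon with two hydrogen atoms. In the step C6-H6 breaks, C7-H7 breaks and H7-H6 forms, so that `[H][H]` leaves. What remains is `[CH2-:6][N+:1]1=[CH:7][C@@H]1C`, drawn with a positive formal charge on N1, a negative formal charge on C6 and a double bond from N1 to C7. C6 and C7 are joined to each other only through N1.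

From these structures alone the forecaster reasoned that two ordinary carbon-hydrogen bonds would have to be cut at once. It mistakenly thought that no cyclic array of orbitals would ease the joining of the two hydrogen atoms; in fact those carbon-hydrogen bonds and the lone pair on N1 can form a symmetry-allowed cyclic array. The forecaster judged that the charge-separated product should lie high above the neutral ring, and that the barrier should therefore be very high. The forecaster inferred that such a climb would place the saddle point close to the product. Both carbon-hydrogen bonds were accordingly expected to be stretched considerably there, each to its own guessed length. The forecaster thought that the lone pair on N1 could support the developing positive charge, and that C6 would be helped only by standing next to that nitrogen. To the forecaster, the methyl group on the other ring carbon was a spectator.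

The geometry comes before the energies. In the optimised reactant the methyl bond appears as C6-H6 measuring 1.11 Å at the reactant end of the path, and at the saddle point the same bond is found as C6-H6 measuring 1.88 Å at the transition state. For this distance, the forecast of 1.45 Å for C6-H6 was 0.43 Å too short. The ring bond to hydrogen starts as C7-H7 measuring 1.10 Å at the reactant end of the path. At the saddle point the structure has C7-H7 measuring 1.70 Å at the transition state. The forecast of 1.52 Å for C7-H7 was 0.18 Å too short. Set side by side, C6-H6 at the transition state, 1.88 Å, is longer than C7-H7, 1.70 Å. Between the two departing hydrogen atoms the calculation finds H7-H6 measuring 0.91 Å at the transition state, which can be set against H7-H6 measuring 0.77 Å at the product end of the path.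

Lengths say how the atoms stand; how much bonding is left is a separate question. Throughout, by bond order is meant the Wiberg bond order in the IAO basis, by charge the IAO charge, at B3LYP-D3(BJ)/def2-SVP. On that measure, the bond order of C6-H6 at the transition state, 0.26, and that of C7-H7, 0.30, are about the same, and the new bond appears as H7-H6 with a bond order of 0.66 at the transition state. The bond from nitrogen to the methyl carbon is drawn single on both sides of the arrow, and the computed structure shows N1-C6 with a bond order of 1.38. As to how the changes are spread over the path, along the path the bonds change in one stage, with a synchronicity of 0.98 at the transition state.

The height of the saddle point needs a convention: what follows is electronic energy at ωB97M-V/def2-TZVP on geometries from B3LYP-D3(BJ)/def2-SVP in the gas phase wherever nothing else is named, with each barrier counted from the minimum at the reactant end of the path. The two ends of the path are separated by a reaction energy in electronic energy between the minima at the two ends of the path at ωB97M-V/def2-TZVP//B3LYP-D3(BJ)/def2-SVP in the gas phase that comes to 74.8 kcal/mol. Across the three functionals applied to one set of geometries, with the saddle point and the minima on both sides kept as optimised at B3LYP-D3(BJ)/def2-SVP, the barrier in electronic energy above the minimum at the reactant end of the path in the gas phase comes to 80.8 kcal/mol at B3LYP-D3(BJ)/def2-SVP, 89.1 kcal/mol at M06-2X/def2-TZVP and 89.1 kcal/mol at ωB97M-V/def2-TZVP. On the height of the climb, the blind forecast of 98.0 kcal/mol for the barrier in electronic energy above the minimum at the reactant end of the path at ωB97M-V/def2-TZVP//B3LYP-D3(BJ)/def2-SVP in the gas phase was 8.9 kcal/mol too high.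

There remains the position of the saddle point along the path. The three forming and breaking bonds have made 70% of their change in bond order on average at the transition state. The blind forecast that the transition state would be late holds: this is a late transition state.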